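What does the transition state of this step look like, and what does it cost? Take the structures as drawn: `O=C(O)c1cn(Cc2ccc(-c3ccoc3)cc2)c2c(c1=O)[C@H]([OH:7])CCC2.Cn1cc[n+:4]([C:1](C)=O)c1.CC(C)[C:9](=O)[O-:3]>>C[C:1](=O)[O:7][C@@H]1CCCc2c1c(=O)c(C(=O)O)cn2Cc1ccc(-c2ccoc2)cc1.CC(C)[C:9](=O)[OH:3].Cn1cc[n:4]c1`

In kind, the step is an acyl transfer from an acyl imidazolium ion to an alcohol, with a carboxylate taking the proton.

Now read the atoms, as you would at the board. In the substrate, O7 carries H7 and stands on a ring carbon with one hydrogen of its own. The carboxylic acid group of the substrate is drawn unchanged in the product. In the acetyl methylimidazolium, C1 carries a methyl group and a carbonyl oxygen and is bonded to N4 of the positively charged ring. In the isobutyrate, O3 bears the negative charge and is bonded to C9.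

What has to change? O7-C1 forms and H7-O3 forms; C1-N4 breaks and O7-H7 breaks. What do you ask of the saddle point, then? How close is O7 to C1, how long is C1-N4 there, and where does H7 stand between O7 and O3?

The optimised transition state has 1.93 Å for O7-C1 and 1.18 Å for H7-O3 and 1.50 Å for C1-N4 and 1.24 Å for O7-H7 at the transition state. What do you compare these with? Set beside them O7-H7 measuring 0.99 Å at the path's start and C1-N4 measuring 1.44 Å at the reactant end. The product side shows O7-C1 of length 1.36 Å at the product end and H7-O3 measuring 0.98 Å at the end of the path.

Lengths leave one question open: how much bonding does each contact carry? A note for what comes next: the Wiberg bond orders were taken from GFN2-xTB. Around the acetyl carbon, the computation finds a bond order of 0.33 for O7-C1 in the transition state and a bond order of 0.85 for C1-N4. Around the moving hydrogen, you see a bond order of 0.35 for O7-H7 and a bond order of 0.47 for H7-O3. And what of the isobutyrate's own carbon-oxygen contact? The saddle point has a bond order of 1.31 for C9-O3.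

Now for the cost of this arrangement.

A neural network potential named OrbMol v2 produced both geometries and energies. The potential aims to copy ωB97M-V/def2-TZVPD. Electronic energies were corrected by a small network trained on related steps at the potential's target DFT level.

For the energies, the zero is the minimum on the reactant side, in gas-phase electronic energy; at the start of the path the molecules form one complex. How high does the transition state stand? This step has a 9.4 kcal/mol barrier. And where does the step finish? The calculation places it at a -9.1 kcal/mol reaction energy, from the first minimum to the last, where the products lie together as one complex. The start is one located arrangement of the partners, in one conformer, which need not be the lowest. The electronic energies hold no zero-point energy, and a hydrogen moves in this step. The path ends with the imidazole off the carbon, and a shallow adduct in between cannot be ruled out at the reference level.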